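A methyl group and a pentafluorophenyl group sit on the two ends of one double bond of the carbon ring in `C[C:11]1=[C:10](c2c(F)c(F)c(F)c(F)c2F)[CH2:9][CH:4]=[CH:6][CH2:5]1>>C[c:11]1[c:10](-c2c(F)c(F)c(F)c(F)c2F)[cH:9][cH:4][cH:6][cH:5]1.[H][H]`. That bond is C10-C11: the methyl group stands on C11, the pentafluorophenyl group on C10. The ring of the reactant has six members, all of them carbon, and two double bonds. The second double bond, C6-C4, carries one hydrogen at each end. Between the two double bonds stand two methylene carbons, opposite each other in the ring. C9 is bonded to C10 and C4, so it lies next to the carbon with the pentafluorophenyl group. C5 is bonded to C11 and C6, so it lies next to the carbon with the methyl group. Each methylene carbon holds two hydrogens, and one of each pair is named here after its carbon: H9 on C9, H5 on C5.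

The product side shows what has to change. One hydrogen leaves each methylene carbon, and the two leave as one molecule of dihydrogen: H9-C9 and C5-H5 break, and H9-H5 forms. C9 and C5 each keep one hydrogen, as C4 and C6 do. The ring bonds C9-C10, C9-C4, C11-C5 and C5-C6, single as drawn in the reactant, gain double-bond character. C10-C11 and C6-C4, double as drawn in the reactant, lose double-bond character. All six ring carbons then belong to one benzene ring, with the methyl group and the pentafluorophenyl group on neighbouring carbons. The bond from C10 to the pentafluorophenyl group and the five carbon-fluorine bonds stand unchanged on both sides of the arrow. What remains to ask is how high the saddle point between these two ends lies.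

Each number in a solvent rests on single points at the gas-phase geometries, in electronic energy at B3LYP-D3(BJ)/def2-SVP, and is set against the gas phase; the barrier is counted from the minimum at the reactant end of the path; up to 0.5 kcal/mol counts as about the same. The calculation gives this step a barrier of 46.1 kcal/mol in the gas phase. The conductor-like model lowers the barrier by 0.3 kcal/mol in acetonitrile and lowers it by 0.2 kcal/mol in toluene: both count as about the same as in the gas phase. SMD lowers the barrier by 0.1 kcal/mol in acetonitrile and raises it by 0.1 kcal/mol in toluene: both count as about the same as in the gas phase. For each solvent the two continuum models, the conductor-like one and SMD, give barriers within 0.5 kcal/mol of each other. The charges are IAO charges. The named atoms are the ring carbons C4, C5, C6, C9, C10 and C11 with the hydrogens H9 and H5, and at them C9-H9 and C5-H5 break, H9-H5 forms, and the six ring bonds change in order. The named atoms bear 0.37 e less charge, whatever its sign, at the transition state than at the reactant end of the path. Take 100 steps computed alike whose named atoms bear over 0.10 e less charge, signs aside, at the transition state: acetonitrile in the conductor-like model lowers the barrier in 31 of them, leaves it about the same in 35 and raises it in 34; this step is among the 35 with about the same barrier; in SMD acetonitrile leaves this step's barrier about the same.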